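I start with `COC/[CH:8]=[CH:1]/[CH:6]=[CH:9]\[CH:5]=[CH2:2]`. It is an open chain with three double bonds in a row. C8 sits at one end of that row and carries the methoxymethyl group. C2 sits at the other end and is a plain methylene end. Between them stand C1, C6, C9 and C5, each with one hydrogen. The oxygen is one carbon away from C8 and touches none of the reacting atoms.

Now the product, `COC[C@@H:8]1[CH2:2][CH:5]=[CH:9][CH:6]=[CH:1]1`. C2 is joined to C8, so a ring of six carbons has closed. C2-C8 forms. C2-C5 drops to a single bond. C9-C6 drops to a single bond. C1-C8 drops to a single bond. C5-C9 rises to a double bond. C6-C1 rises to a double bond. Nothing breaks. C8 becomes a stereocentre and keeps its methoxymethyl group outside the ring.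

So much for the bookkeeping. I need an energy next, and I fix the convention once: energies are given in electronic energy at B3LYP-D3(BJ)/def2-SVP in the gas phase, unless something else is named, and a barrier is counted from the reactant at its lowest located minimum. The saddle point and the minima on both sides were optimised at B3LYP-D3(BJ)/def2-SVP. The other levels are single points on those geometries.

What is open? How high is the barrier? What does the dispersion term do to it? What does going to ωB97M-V/def2-TZVP do to it? How does the energy of the ring stand against that of the chain?

I take the shifts ahead of the barriers. For the dispersion term, at B3LYP-D3(BJ)/def2-SVP, in electronic energy, the D3(BJ) dispersion term lowers the barrier, counted from the reactant at its lowest located minimum, by 4.3 kcal/mol. Then the other level: going from B3LYP-D3(BJ)/def2-SVP to ωB97M-V/def2-TZVP//B3LYP-D3(BJ)/def2-SVP, in electronic energy in the gas phase, raises the barrier, counted from the reactant at its lowest located minimum, by 2.1 kcal/mol.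

Now the barriers themselves. In the calculation, the barrier in electronic energy above the reactant at its lowest located minimum in the gas phase, always with the saddle point and the minima on both sides as optimised at B3LYP-D3(BJ)/def2-SVP, comes to 27.7 kcal/mol at B3LYP-D3(BJ)/def2-SVP, 31.9 kcal/mol at B3LYP/def2-SVP and 29.8 kcal/mol at ωB97M-V/def2-TZVP.

That leaves chain against ring. At the geometry's own level the computed result is a reaction energy of -16.0 kcal/mol in electronic energy between the separate, relaxed molecules of the two sides at B3LYP-D3(BJ)/def2-SVP in the gas phase. With the dispersion term left out I get a reaction energy of -12.8 kcal/mol in electronic energy between the separate, relaxed molecules of the two sides at B3LYP/def2-SVP//B3LYP-D3(BJ)/def2-SVP in the gas phase. The remaining single point yields a reaction energy of -19.5 kcal/mol in electronic energy between the separate, relaxed molecules of the two sides at ωB97M-V/def2-TZVP//B3LYP-D3(BJ)/def2-SVP in the gas phase.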